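`O=[C:1]1[CH2:8][C@@H:7](c2cccc(C(F)(F)F)c2)[O:3]1>>O=[C:1]=[CH2:8].FC(F)(F)c1cccc([CH:7]=[O:3])c1`

`CCC[C@H:7]1[CH2:8][C:1](=O)[O:3]1>>CCC[CH:7]=[O:3].O=[C:1]=[CH2:8]`

The two reactions drawn here belong to one class: read from left to right, each is a [2+2] cycloreversion of a beta-lactone to a ketene and a carbonyl compound.

The single change between the two structures is the group on C7: a 3-(trifluoromethyl)phenyl ring in the 3-(trifluoromethyl)phenyl member, a straight propyl chain in the propyl member. Each starting molecule is a beta-lactone, a four-membered cyclic ester. Going round the ring, C1 is the ester carbonyl carbon, C8 is a methylene carbon, C7 carries the varied group and one hydrogen, and O3 is the ring oxygen that joins back to C1. In both members, C8-C7 breaks and O3-C1 breaks, and that cuts the ring into two fragments. No bond forms between atoms that were apart. C8-C1 rises to a double bond, and C7-O3 rises to a double bond. The varied group sits directly on C7, a reacting atom at one end of the breaking C8-C7 bond. The propyl chain is joined there through its end carbon, and the aromatic ring through one ring carbon. The trifluoromethyl group sits further off, meta to that ring carbon. The fragment holding C8 and C1 is ketene in both members. The fragment holding C7 and O3 is an aldehyde that keeps the varied group on its carbonyl carbon: `O=Cc1cccc(C(F)(F)F)c1` from the 3-(trifluoromethyl)phenyl member, butanal from the propyl member.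

A gap is called only where it is larger than 1.0 kcal/mol; the two barriers have one kind of zero: the reactant at its lowest located minimum; one set of geometries, from B3LYP-D3(BJ)/def2-SVP, serves both kinds of energy, and the harmonic frequencies come from there too; every barrier below is computed at B3LYP-D3(BJ)/def2-SVP in the gas phase; for the free energies every molecule counts as an ideal gas at 1 atm and 298.15 K. For the 3-(trifluoromethyl)phenyl member the barrier in electronic energy is 46.7 kcal/mol, for the propyl member it is 54.1 kcal/mol; between the two lies a gap of 7.4 kcal/mol, the 3-(trifluoromethyl)phenyl member being the lower. The 3-(trifluoromethyl)phenyl member's barrier stands at 43.8 kcal/mol and the propyl member's at 50.4 kcal/mol in free energy; between the two lies a gap of 6.6 kcal/mol, the 3-(trifluoromethyl)phenyl member being the lower. Between electronic energy and free energy the two barriers move by -2.9 kcal/mol (the 3-(trifluoromethyl)phenyl member) and -3.7 kcal/mol (the propyl member); the propyl member's barrier less the 3-(trifluoromethyl)phenyl member's makes a gap of +7.4 kcal/mol before the change and of +6.6 kcal/mol after, a move of 0.8 kcal/mol. Among 170 counted pairs that 138 reactions of the class form, barriers move by 3.4 kcal/mol in the median, gaps by 0.5 kcal/mol, each taken without its sign; in eight of ten pairs the gap moves by 0.8 kcal/mol at most; of the 129 pairs whose gap is called in electronic energy, the order is kept in free energy by 115, turned round by none and too close to call for 14; this pair is one of those counted. If a further pair of this class is in question, take the gap in electronic energy as the estimate of the gap in free energy, usually to within 0.8 kcal/mol; a single barrier is another matter: its median move, 3.4 kcal/mol, is at least twice the gap's, 0.5 kcal/mol; none of these numbers says how accurate the harmonic treatment is. For this pair the gap's move is 0.8 kcal/mol: within the 0.8 kcal/mol of eight in ten; the order of the two holds, with the 3-(trifluoromethyl)phenyl member the lower in electronic energy as in free energy.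

How often such an estimate holds was counted on some computed cases of the class; for further cases it may hold less often.

Outside that comparison, on the same geometries, the more reliable ωB97M-V/def2-TZVP gives electronic barriers of 53.9 kcal/mol for the 3-(trifluoromethyl)phenyl member and 57.8 kcal/mol for the propyl member.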